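`C/[N+:8]([CH2-:1])=[CH:9]/C.N#CC[CH:3]=[CH2:7]`

Study notes: one pair, one group changed. Same in both reactions: the dipole `C/[N+:8]([CH2-:1])=[CH:9]/C`, with C1 and C9 as its two ends and N8 as its middle atom, and an alkene reacting through C3 and C7. The cyanomethyl reaction as drawn is `C/[N+:8]([CH2-:1])=[CH:9]/C.N#CC[CH:3]=[CH2:7]>>C[N:8]1[CH2:1][C@@H:3](CC#N)[CH2:7][C@H:9]1C`. Two bonds form, C9-C7 and C1-C3, and the ring that closes has five atoms, N8 among them. C9-N8 and C7-C3 each drop to a single bond.

What differs is the group on C3: cyanomethyl in the alkene `[CH2:7]=[CH:3]CC#N`, methyl in the alkene `[CH2:7]=[CH:3]C`. C3 takes on the new bond C1-C3, and the group is attached directly to that reacting atom. C7, the other alkene carbon, carries no group.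

Open questions for myself. What does this swap do to the barrier? Does the bond at C3 respond, or the one at C7, or both? Does the energy of the whole step respond as well?

Convention for the energies: here the level is ωB97M-V/def2-TZVP//B3LYP-D3(BJ)/def2-SVP in the gas phase, energies are told in electronic energy and a barrier is measured from the separated molecules, save where something else is named. On the barrier, the calculation is clear: going from the methyl member to the cyanomethyl member lowers the barrier in electronic energy above the separated molecules at ωB97M-V/def2-TZVP//B3LYP-D3(BJ)/def2-SVP in the gas phase by 3.2 kcal/mol, from 2.5 kcal/mol to -0.7 kcal/mol.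

Now the two transition states, bond by bond. Terms for this part: by bond order is meant the Wiberg bond order in the IAO basis, by charge the IAO charge, at B3LYP-D3(BJ)/def2-SVP.

Start at the carbon that carries the group, with C1-C3, and include the charges on the reacting carbons. What do the two members show there? The two members are about the same in the C1-C3 distance, the charge on C9, the charge on C1, the charge on C7 and the charge on C3, all at the transition state.

Next, the other new bond, at the alkene carbon with no group. In the optimised structures, C9-C7 at the transition state of the methyl member, 2.44 Å, is shorter than that bond at the transition state of the cyanomethyl member, 2.49 Å.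

How evenly do the two bonds form within each member? For methyl, C9-C7 at the transition state of the methyl member, 2.44 Å, is shorter than C1-C3, 2.48 Å, and C9-C7 and C1-C3 are about equally far along at the transition state of the methyl member. For cyanomethyl, C9-C7 at the transition state of the cyanomethyl member, 2.49 Å, and C1-C3, 2.49 Å, are about the same, and C9-C7 and C1-C3 are about equally far along at the transition state of the cyanomethyl member.

Where on the path do these structures sit? The transition state is early in both members.

Then the end of the step, with `C[C@@H]1C[C@H](CC#N)CN1C` from the cyanomethyl reaction and `C[C@H]1C[C@@H](C)N(C)C1` from the methyl reaction. Computed for the whole step, the reaction energy in electronic energy between the separate, relaxed molecules of the two sides at ωB97M-V/def2-TZVP//B3LYP-D3(BJ)/def2-SVP in the gas phase for the cyanomethyl member, -73.8 kcal/mol, is lower than that for the methyl member, -71.3 kcal/mol.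

Back to the barriers, in the calculation that produced the geometries: the barrier in electronic energy above the separated molecules at B3LYP-D3(BJ)/def2-SVP in the gas phase for the cyanomethyl member, -4.3 kcal/mol, is lower than that for the methyl member, -0.6 kcal/mol.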